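One group changes and nothing else: methoxymethyl in one member, cyclopentyl in the other. I write out the methoxymethyl reaction: `COCc1cn[c:3]([O:6]/[CH:8]=[N:9]/C)nc1>>COCc1cn[c:3]([N:9](C)[CH:8]=[O:6])nc1`. The cyclopentyl partner is `C/[N:9]=[CH:8]/[O:6][c:3]1ncc(C2CCCC2)cn1`. The ring has six atoms, two of them nitrogen. The varied group stands on the ring carbon opposite C3.

Now I trace the reacting chain. C3 carries O6, O6 carries C8, C8 carries N9, and N9 carries a methyl group. C3-N9 forms and C3-O6 breaks in the same step. O6-C8 rises to a double bond. C8-N9 drops to a single bond. The varied group is attached to none of these atoms, and its ring carbon is bonded to none of them either.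

I have three questions. How high is the barrier with each group? How far have C3-N9 and C3-O6 come at the transition state? Where does each reaction end?

I start with the barrier, and for that I need a scale. The setting, unless another is named: electronic energy, ωB97M-V/def2-TZVP//B3LYP-D3(BJ)/def2-SVP, the gas phase, with a barrier measured from the reactant at its lowest located minimum. Turning to the group swap, going from the methoxymethyl member to the cyclopentyl member raises the barrier in electronic energy above the reactant at its lowest located minimum at ωB97M-V/def2-TZVP//B3LYP-D3(BJ)/def2-SVP in the gas phase by 1.4 kcal/mol, from 35.3 kcal/mol to 36.7 kcal/mol.

Next I put the two transition states side by side. The transition state is central in both members. C3 is the ring atom that trades O6 for N9. I ask about C3-N9, the new bond, then about C3-O6, the bond being lost. For how far each bond has changed, the bond orders are of Wiberg's kind, in the IAO basis, at B3LYP-D3(BJ)/def2-SVP. Looking at both members, the two members are about the same in the C3-N9 distance, the C3-O6 distance, the mean share of their change in bond order that the two forming and breaking bonds have made and the synchronicity, all at the transition state.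

Now the end of the step, with `COCc1cnc(N(C)C=O)nc1` in one member and `CN(C=O)c1ncc(C2CCCC2)cn1` in the other. The reaction energy in electronic energy between the reactant and the product, each at its lowest located minimum at ωB97M-V/def2-TZVP//B3LYP-D3(BJ)/def2-SVP in the gas phase for the methoxymethyl member, -23.9 kcal/mol, and that for the cyclopentyl member, -23.8 kcal/mol, are about the same.

One last look at the barriers, now from the method that produced the geometries. The barrier in electronic energy above the reactant at its lowest located minimum at B3LYP-D3(BJ)/def2-SVP in the gas phase for the cyclopentyl member, 35.3 kcal/mol, is higher than that for the methoxymethyl member, 34.2 kcal/mol.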